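`C/[N:7]=[N+:2](\C)[N-:1]C(=O)C(F)(F)F.c1coc([C:9]#[CH:3])c1>>C[N:7]1[N:2](C)[N:1](C(=O)C(F)(F)F)[CH:3]=[C:9]1c1ccco1`

`CC(=O)[N-:1]/[N+:2](C)=[N:7]/C.c1coc([C:9]#[CH:3])c1>>CC(=O)[N:1]1[N:2](C)[N:7](C)[C:9](c2ccco2)=[CH:3]1`

Taken from left to right as drawn, the one reaction is a 1,3-dipolar cycloaddition of an azimine to an alkyne and so is the other.

The single change between the two structures lies in the acyl group on N1: the trifluoroacetyl member carries three fluorine atoms on the carbon bonded to the carbonyl carbon, where the acetyl member carries three hydrogen atoms. On the left-hand side of each reaction stand two molecules. One is the azimine, an open chain of three nitrogen atoms, N7, N2 and N1, with a methyl group on N7, another on N2, the acyl group on N1, a formal positive charge on N2 and a formal negative charge on N1. The other, identical in both members, is an alkyne whose C9 bears a furan ring and whose C3 bears a hydrogen atom. On the right-hand side stands one molecule with a ring of five atoms: N7, N2, N1, C3 and C9. Two bonds form in both members, N7-C9 and N1-C3, and these close the ring. N7-N2 drops to a single bond. C9-C3, triple on the left-hand side, is double on the right-hand side. The formal charges are gone from the drawing. The changed group sits on N1 on both sides, its carbonyl carbon bonded directly to an atom of a new bond, N1-C3. The carbon that bears the fluorine or hydrogen atoms stands next to that carbonyl carbon, one atom off N1.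

Right-hand side less left-hand side, taken between the separate, relaxed molecules of the two sides: that is either member's reaction energy; which member has the lower, that is the more negative, reaction energy is said only for differences above 1.0 kcal/mol; the four numbers rest on the structures optimised at B3LYP-D3(BJ)/def2-SVP, on which the harmonic frequencies are computed at the same level; only the kind of energy changes; level and medium stay B3LYP-D3(BJ)/def2-SVP and the gas phase; in the free energies the temperature is 298.15 K and each molecule is an ideal gas at 1 atm; both reactions join two molecules into one; the entropy lost with the free motion of two molecules enters only the free energy, with a plus sign.

Taken in electronic energy, the reaction energy is -66.3 kcal/mol in the trifluoroacetyl member's case and -69.7 kcal/mol in the acetyl member's; the two differ by 3.4 kcal/mol, with the acetyl member the lower.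

In free energy the trifluoroacetyl member shows a reaction energy of -47.9 kcal/mol, the acetyl member one of -51.5 kcal/mol; the two differ by 3.6 kcal/mol, with the acetyl member the lower.

The difference, the acetyl member's reaction energy less the trifluoroacetyl member's, is itself a reaction energy: that of a formal exchange, the acetyl member's reaction run forwards and the trifluoroacetyl member's run backwards.

From electronic energy to free energy, +18.4 kcal/mol is the shift of the trifluoroacetyl member's reaction energy and +18.2 kcal/mol that of the acetyl member's; with its sign, the difference is -3.4 kcal/mol before and -3.6 kcal/mol after the change, 0.2 kcal/mol apart.

For this class the count runs over 570 pairs, which draw on 377 reactions: a reaction energy shifts by 17.1 kcal/mol in the median, a difference by 0.7 kcal/mol (sizes only); eight in ten differences change by 1.3 kcal/mol at most; of 447 pairs with a lower member in electronic energy, that member is still the lower in free energy in 418, the other one in 1, and the call is too close in 28; this pair is part of that count.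

In the case of one more pair from this class, the difference in electronic energy serves as the estimate in free energy, to within 1.3 kcal/mol eight times out of ten; the lower member stays the lower in 418 of 447 pairs that can be ranked; for a single reaction energy the median shift is 17.1 kcal/mol, two times the difference's 0.7 kcal/mol or more; the counts compare one setting with the other and give no verdict on the harmonic treatment.

Carried over unchanged, this pair's difference would be off by 0.2 kcal/mol, within the 1.3 kcal/mol allowed; the acetyl member stays the lower member, in electronic energy and in free energy.

How often such an estimate holds was counted on some computed cases of the class; for further cases it may hold less often.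

With the geometries unchanged, a better level, ωB97M-V/def2-TZVP, gives electronic reaction energies of -63.3 kcal/mol for the trifluoroacetyl member and -67.9 kcal/mol for the acetyl member.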